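In `CC(=O)N(C)[C@]1(C)C[C@H:1]2[C:6](=O)[O:4][C@@H:2]1[CH:8]=[CH:3]2>>O=[C:6]=[O:4].CC(=O)N(C)[C@]1(C)C[CH:1]=[CH:3][CH:8]=[CH:2]1`, which bonds change, and what does the barrier of this step tell me about a next step of its kind?

Two bonds have to be broken, C1-C6 and C2-O4, and no bond between atoms that were unlinked has to be made. The step drawn here, read from left to right, is a retro-Diels-Alder loss of carbon dioxide from the bicyclic adduct of a 2-pyrone and an alkene.

Start with the reactant, `CC(=O)N(C)[C@]1(C)C[C@@H:1]2[CH:3]=[CH:8][C@H:2]1[O:4][C:6]2=O`. It is a bicycle with two bridgehead carbons, C1 and C2, each bearing one hydrogen, and three bridges link them. In the lactone bridge, C1 carries the carbonyl carbon C6, and C6 is joined through the ring oxygen O4 to C2. In the alkene bridge, C3 stands on C1, C8 stands on C2, and C3 and C8 share a double bond. The remaining bridge has two saturated carbons: a methylene group on C1 and, on C2, a quaternary carbon that bears a methyl group and the nitrogen of an acetamide group, and that nitrogen carries a methyl group of its own.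

Cutting C1-C6 and C2-O4 frees C6, with O4 and its carbonyl oxygen, as `O=[C:6]=[O:4]`, in which O4-C6 rises to a double bond. The other product, `CC(=O)N(C)[C@@]1(C)[CH:2]=[CH:8][CH:3]=[CH:1]C1`, is a six-membered ring in which C1-C3 and C8-C2 are new double bonds and C3-C8 drops to a single bond. C1 and C2 are now alkene carbons, each still bearing its hydrogen.

The geometries come from B3LYP-D3(BJ)/def2-SVP; the barriers, electronic energies in the gas phase, count from the reactant at its lowest located minimum. Between B3LYP/def2-SVP and B3LYP-D3(BJ)/def2-SVP this step's barrier moves by -0.1 kcal/mol: from 34.9 kcal/mol to 34.8 kcal/mol. Among the 244 steps of its class computed alike the median move is -0.3 kcal/mol; between -0.7 kcal/mol and +0.2 kcal/mol lie eight of ten: this step lies inside that span. A small median move, -0.3 kcal/mol: the allowance is what to mind; what carries over to a next step computed alike is the barrier at B3LYP/def2-SVP plus the class's median, with an allowance of 0.5 kcal/mol, as an estimate of the barrier at B3LYP-D3(BJ)/def2-SVP: in the class itself that held for eight of ten or more of the steps. Taken as it is, this step's barrier at B3LYP/def2-SVP misses the one at B3LYP-D3(BJ)/def2-SVP by 0.1 kcal/mol; with the median added the sum reads 34.6 kcal/mol and misses by 0.2 kcal/mol: within the allowance; here the barrier at B3LYP/def2-SVP taken as it is lies nearer than the sum. This step belongs to the 244 steps counted.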